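`N#C[C@@H:1]1[C:4](=O)[CH:6]=[C:7]1c1ccco1`

In the step as drawn, a cyano group sits on C1, a furyl group sits on C7, and the carbonyl oxygen sits on C4: `N#C[C@@H:1]1[C:4](=O)[CH:6]=[C:7]1c1ccco1>>N#C/[CH:1]=[C:7](\c1ccco1)[CH:6]=[C:4]=O`. The step drawn here, read from left to right, is an electrocyclic ring opening of a cyclobutenone to a vinylketene. The molecule on the left, `N#C[C@@H:1]1[C:4](=O)[CH:6]=[C:7]1c1ccco1`, is a four-membered ring made entirely of carbon atoms, with a ketone and one ring double bond. That double bond joins C6 and C7, and the ketone carbon C4 is joined within the ring to C1 and C6. C1 bears one hydrogen and is a stereocentre of defined configuration. The molecule on the right, `N#C/[CH:1]=[C:7](/[CH:6]=[C:4]=O)c1ccco1`, is an open chain ending in a ketene at C4. On this side, one bond of the left-hand molecule is gone: C4-C1 breaks, and the ring opens there. No pair of atoms is newly joined; the remaining drawn changes lie between atoms that are already bonded. C4-C6 rises to a double bond and, with the carbonyl oxygen on C4, completes the ketene. C7-C1 rises to a double bond, and C6-C7 drops to a single bond. The stereocentre at C1 is gone on the product side. In its place, the double bond C7-C1 is drawn with a defined geometry, the cyano group standing cis to the furyl group across it. Energies, geometries and harmonic frequencies alike come from B3LYP-D3(BJ)/def2-SVP, gas phase; throughout this class one molecule becomes another; for both reaction energies the reactant side's energy is taken off the product side's: a difference between the minima at the two ends of the path. The electronic reaction energy of this step, -5.5 kcal/mol, becomes -6.4 kcal/mol with zero-point energy: the correction amounts to -0.9 kcal/mol. Every vibration keeps some energy even at absolute zero, its zero-point energy; no molecule is gained or lost here, so the correction reflects stiffer or softer vibrations, not more or fewer of them. Over 550 computed steps of every class in which one molecule becomes another (up to 23 non-hydrogen atoms), the middle one of the corrections is +0.3 kcal/mol; four in five stay between -1.0 kcal/mol and +2.1 kcal/mol; for any such step of a class not counted here the electronic reaction energy stands as the estimate; margin 1.8 kcal/mol. Narrowed to this class (127 counted steps) the median correction is -0.9 kcal/mol and four in five fall between -1.3 kcal/mol and -0.5 kcal/mol; this step's own correction lies inside that range. The reaction energy with zero-point energy of a further step of this class is estimated by its electronic reaction energy less 0.9 kcal/mol, the margin being 0.4 kcal/mol (how far that range reaches from its median); the margins told here describe the correction's spread, not the reaction energy's accuracy. Here the rule by the count of molecules leaves -5.5 kcal/mol as it stands, and the calculation gives -6.4 kcal/mol: a gap of 0.9 kcal/mol, inside that rule's margin of 1.8 kcal/mol. The class's rule on this step: -5.5 kcal/mol less 0.9 kcal/mol gives -6.4 kcal/mol, which is the computed value to the tenth; of the two the class's rule lands nearer.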